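How high is the barrier of this step, `CC[c:2]1o[cH:7][cH:8][cH:9]1.N#Cc1cccc([CH:1]=[O:4])c1>>CC[C@@:2]12O[C@@H:7]([CH:8]=[CH:9]1)[O:4][C@@H:1]2c1cccc(C#N)c1`, when one and the same saddle point can be quoted with several different numbers?

Start with the bonds. Two bonds have to be made: C2-C1 forms and C7-O4 forms. Nothing is cut in two, yet C1-O4 drops to a single bond, C2-C9 drops to a single bond and C8-C7 drops to a single bond, while C9-C8 rises to a double bond. The ethyl group stays on C2, and C1 keeps its benzene ring with the cyano group. At the transition state the reacting atoms form a ring of six atoms, and the shape is exo.

The step drawn here, read from left to right, is a hetero-Diels-Alder reaction of a diene with a heterodienophile.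

Now your question. A barrier is a difference, so two things have to be named along with it: the kind of energy being compared, and the place where the count begins. Which kind do we take? From which zero do we count? How far apart do the answers lie?

For a home base, the level is ωB97M-V/def2-TZVP//B3LYP-D3(BJ)/def2-SVP in the gas phase, the energies are given in electronic energy and a barrier is counted from the separated molecules, unless something else is named. The calculation finds a barrier of 22.7 kcal/mol above the separated molecules, in electronic energy at ωB97M-V/def2-TZVP//B3LYP-D3(BJ)/def2-SVP in the gas phase. That is the bare number, and we can go on from it one kind of energy at a time.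

What does zero-point energy do to it? The saddle point then carries a barrier of 24.0 kcal/mol above the separated molecules, in electronic energy with zero-point energy at ωB97M-V/def2-TZVP//B3LYP-D3(BJ)/def2-SVP in the gas phase.

The enthalpy of activation is the difference in enthalpy between the saddle point and its starting point, which means the electronic energy difference plus the zero-point and thermal corrections. For this step the count comes to a barrier of 23.3 kcal/mol above the separated molecules, in enthalpy at ωB97M-V/def2-TZVP//B3LYP-D3(BJ)/def2-SVP in the gas phase.

Free energy is the next kind, and this step has a barrier of 37.8 kcal/mol above the separated molecules, in free energy (harmonic, 1 atm) at ωB97M-V/def2-TZVP//B3LYP-D3(BJ)/def2-SVP in the gas phase. What about the low modes? The treatment after Grimme gives a barrier of 38.5 kcal/mol above the separated molecules, in free energy (low modes after Grimme, 1 atm) at ωB97M-V/def2-TZVP//B3LYP-D3(BJ)/def2-SVP in the gas phase. And the standard state? The harmonic treatment now gives a barrier of 35.9 kcal/mol above the separated molecules, in free energy (harmonic, 1 M) at ωB97M-V/def2-TZVP//B3LYP-D3(BJ)/def2-SVP in the gas phase. With the low modes treated after Grimme, the saddle point carries a barrier of 36.6 kcal/mol above the separated molecules, in free energy (low modes after Grimme, 1 M) at ωB97M-V/def2-TZVP//B3LYP-D3(BJ)/def2-SVP in the gas phase.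

So far every count began at the separated molecules. The two partners can also form a complex, and that minimum at the reactant end of the path is a zero of its own. From that complex the climb comes out as a barrier of 28.6 kcal/mol above the complex of the two partners, in electronic energy at ωB97M-V/def2-TZVP//B3LYP-D3(BJ)/def2-SVP in the gas phase. The same complex gives a barrier of 31.1 kcal/mol above the complex of the two partners, in free energy (low modes after Grimme, 1 atm) at ωB97M-V/def2-TZVP//B3LYP-D3(BJ)/def2-SVP in the gas phase.

How far apart do the two zeros lie?

Counted from the complex of the two partners the barrier in electronic energy at B3LYP-D3(BJ)/def2-SVP in the gas phase is 7.5 kcal/mol higher than counted from the separated molecules. One caution: in a basis of this size each partner borrows the other's basis functions once the two are close, which lowers the complex and the transition state by a few kcal/mol against the separated molecules (basis-set superposition).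

Where does the step lead? The step has a reaction energy that comes to 7.1 kcal/mol between the minima at the two ends of the path, in electronic energy at ωB97M-V/def2-TZVP//B3LYP-D3(BJ)/def2-SVP in the gas phase. It also has a reaction energy that comes to 14.3 kcal/mol between the minima at the two ends of the path, in electronic energy at B3LYP-D3(BJ)/def2-SVP in the gas phase.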